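`C[C@@H:6]([C:7](C=O)=[O:2])[Si:4](C)(C)C`

Note to self, keep this one straight. C6 carries a methyl group, a hydrogen and the trimethylsilyl group, whose silicon is Si4. Right next to it sits C7, a ketone carbon with O2 double-bonded to it and an aldehyde group as its other substituent. So Si4 and O2 are linked through C6 and C7 as drawn.

The reaction as drawn: `C[C@@H:6]([C:7](C=O)=[O:2])[Si:4](C)(C)C>>C/[CH:6]=[C:7](\C=O)[O:2][Si:4](C)(C)C`.

As drawn, from left to right, this step is a 1,3-shift of a silyl group from carbon to oxygen.

Reading the two sides: Si4-O2 forms and Si4-C6 breaks. C6-C7 rises to a double bond and C7-O2 drops to a single bond. The methyl group stays on C6, the aldehyde group stays on C7, and the three methyl groups stay on Si4.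

From these structures alone one would expect a single transition state with silicon bridging C6 and O2, and no intermediate. The forecaster reasoned that silicon would tolerate expanded coordination. It reasoned that the oxygen should build its contact to silicon while Si4-C6 was still largely intact. Si4-O2 was expected to change ahead of Si4-C6, within one concerted event. The forecaster argued that the new silicon-oxygen bond would be far stronger than the lost silicon-carbon bond. It concluded that the transition state should lie roughly midway. The barrier was expected to be typical of thermal silyl shifts.

Now the path itself, and the two conventions it needs. For the energies, the level is B3LYP-D3(BJ)/def2-SVP in the gas phase and the energies are given in electronic energy, unless something else is named; a barrier is counted from the minimum at the reactant end of the path. For the bonds, by bond order is meant the Wiberg bond order in the IAO basis.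

Take Si4-O2 and Si4-C6 at the near end of the stretch. 2% into the stretch of the path in which the bonds change, the electronic energy at B3LYP-D3(BJ)/def2-SVP in the gas phase stands at 13.4 kcal/mol above the minimum at the reactant end of the path; Si4-O2 is 2.51 Å long (bond order 0.08), Si4-C6 is 2.00 Å long (0.74).

Where does the transition state lie? The transition state comes at 47% of the stretch of the path in which the bonds change. The blind forecast that the transition state would be central holds: the two forming and breaking bonds have made 51% of their change in bond order at the transition state, on average: by that measure (under 40% early, over 60% late) it is central; where it lies on the way, in per cent of the stretch, is another measure. As for the shape of the path, the blind forecast that the path would run in one stage holds: the path runs in one stage.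

Do Si4-O2 and Si4-C6 change together or one after the other? Si4-O2 reaches half of its change at 49% of the stretch of the path in which the bonds change; Si4-C6 reaches half of its change at 44% of that stretch. The blind forecast that Si4-O2 would change before Si4-C6 along the path stays open: the calculation does not settle it.

Back to Si4-O2 and Si4-C6 for a second look. 50% into the stretch of the path in which the bonds change, the electronic energy at B3LYP-D3(BJ)/def2-SVP in the gas phase stands at 31.5 kcal/mol above the minimum at the reactant end of the path; Si4-O2 is 2.02 Å long (bond order 0.39), Si4-C6 is 2.32 Å long (0.31).

The point at 50% of that stretch is not the path's end: its energy stands 46.9 kcal/mol above the minimum at the product end of the path. The whole step has a -15.4 kcal/mol reaction energy in electronic energy between the minima at the two ends of the path at B3LYP-D3(BJ)/def2-SVP in the gas phase.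

How high is the climb? The calculation finds a 29.6 kcal/mol barrier in electronic energy above the minimum at the reactant end of the path at ωB97M-V/def2-TZVP//B3LYP-D3(BJ)/def2-SVP in the gas phase. Next to it stands a 31.7 kcal/mol barrier in electronic energy above the minimum at the reactant end of the path at B3LYP-D3(BJ)/def2-SVP in the gas phase. The blind forecast of 29.0 kcal/mol for the barrier in electronic energy above the minimum at the reactant end of the path at B3LYP-D3(BJ)/def2-SVP in the gas phase lies 2.7 kcal/mol under the calculated value.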